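Begin with what the drawings settle. The furan `CC[c:8]1[cH:6][cH:2][cH:4]o1` carries an ethyl group on C8, the furan `c1ccc(-c2ccco2)cc1` carries a phenyl group on that same carbon, and both meet the alkyne `N#C[C:5]#[C:3]C#N`, whose C5 and C3 each bear a cyano group. The ethyl member is drawn as `CC[c:8]1o[cH:4][cH:2][cH:6]1.N#C[C:5]#[C:3]C#N>>CC[C@:8]12O[C@H:4]([CH:2]=[CH:6]1)[C:3](C#N)=[C:5]2C#N`, and the phenyl member as `c1ccc(-[c:8]2o[cH:4][cH:2][cH:6]2)cc1.N#C[C:5]#[C:3]C#N>>N#C[C:5]1=[C:3](C#N)[C@H:4]2O[C@:8]1(c1ccccc1)[CH:6]=[CH:2]2`. In each, C8-C5 forms and C4-C3 forms. The changed group stands directly on an atom that takes a new bond, while C4, the other carbon beside the ring oxygen, carries hydrogen. The reacting atoms form a ring of six atoms at the transition state of both members.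

What should one group on C8 do to the barrier? The forecaster reasoned that the ethyl group would raise the occupied orbitals of the furan and would give up no conjugation on the way. It reasoned that the phenyl group would surrender its conjugation with the ring at C8 and that this loss would appear in the barrier. The forecaster expected the ethyl member to have the lower barrier and guessed a size for the gap.

The level is ωB97M-V/def2-TZVP//B3LYP-D3(BJ)/def2-SVP in the gas phase and the energies are given in electronic energy, unless something else is named; a barrier is counted from the separated molecules. On the ranking of the pair, the blind forecast that the ethyl member would have the lower barrier holds: the barrier in electronic energy above the separated molecules at ωB97M-V/def2-TZVP//B3LYP-D3(BJ)/def2-SVP in the gas phase for the phenyl member, 14.3 kcal/mol, is higher than that for the ethyl member, 12.3 kcal/mol. The blind forecast of 2.0 kcal/mol for the gap by which the ethyl member would lie below the other, both barriers taken in electronic energy above the separated molecules at ωB97M-V/def2-TZVP//B3LYP-D3(BJ)/def2-SVP in the gas phase, came out exactly right, which counts as a hit. Measured across the one change on C8, the barrier in electronic energy above the separated molecules at ωB97M-V/def2-TZVP//B3LYP-D3(BJ)/def2-SVP in the gas phase of the phenyl member lies 2.0 kcal/mol above that of the ethyl member.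

A barrier is one number, and the bonds still have to be inspected one at a time. For these, bond orders are Wiberg bond orders in the IAO basis and charges are IAO charges, at B3LYP-D3(BJ)/def2-SVP. The group stands on C8. The bond to ask about next is C8-C5. How far has it come? The share of its change in bond order that C8-C5 has made at the transition state of the ethyl member, 35%, is larger than that at the transition state of the phenyl member, 25%. And the bond at the other end, C4-C3? The share of its change in bond order that C4-C3 has made at the transition state of the phenyl member, 56%, is larger than that at the transition state of the ethyl member, 45%. Within the phenyl member, at the transition state of the phenyl member, C4-C3 is further along than C8-C5.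

Where does each transition state stand on the path? The transition state of the ethyl member is early, and the transition state of the phenyl member is central. Can the charges on the reacting carbons separate the two? The two members are about the same in the charge on C8, the charge on C4, the charge on C5 and the charge on C3, all at the transition state. Where does the step end? The reaction energy in electronic energy between the separate, relaxed molecules of the two sides at ωB97M-V/def2-TZVP//B3LYP-D3(BJ)/def2-SVP in the gas phase for the phenyl member, -20.1 kcal/mol, is higher than that for the ethyl member, -23.9 kcal/mol. And what do the barriers look like at the level of the geometries? The barrier in electronic energy above the separated molecules at B3LYP-D3(BJ)/def2-SVP in the gas phase for the ethyl member, 11.0 kcal/mol, and that for the phenyl member, 11.9 kcal/mol, are about the same.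

Does the progress of C4-C3 go along with the barrier in this pair?

In this pair the lower barrier in electronic energy above the separated molecules at ωB97M-V/def2-TZVP//B3LYP-D3(BJ)/def2-SVP in the gas phase goes with the smaller share of its change in bond order that C4-C3 has made at the transition state.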